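Look at what sits on the reacting atoms, and start with the partner that never changes, `Clc1cccc(/[CH:6]=[S+:9]/[O-:7])c1`. C6 carries a hydrogen and a chlorophenyl ring and is double-bonded to S9. S9 bears a formal positive charge, and O7, attached to it, bears a formal negative charge. The other partner is an alkyne, here `C[C:8]#[C:3]CC#N`: C8 carries a methyl group and C3 carries the cyanomethyl group.

Now write out the whole reaction for that member: `Clc1cccc(/[CH:6]=[S+:9]/[O-:7])c1.C[C:8]#[C:3]CC#N>>C[C:8]1=[C:3](CC#N)[C@@H:6](c2cccc(Cl)c2)[S:9][O:7]1`. What has to happen? Two bonds form, C6-C3 and O7-C8, and the atoms C6, S9, O7, C8 and C3 close a five-membered ring. C6-S9 drops to a single bond, and in the drawn product C3 and C8 are joined by a double bond. At the transition state of every member, the reacting atoms form a ring of five atoms.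

What differs from member to member? Only the group on C3. You meet the hydroxymethyl group in `C[C:8]#[C:3]CO`, the methylthio group in `C[C:8]#[C:3]SC` and the difluoromethyl group in `C[C:8]#[C:3]C(F)F`. Notice where that group stands: right on one of the two carbons that take a new bond, the one that meets C6. The methyl group on C8 and the chlorophenyl ring on C6 stay the same throughout.

How would you group the four as drawn? In the cyanomethyl, hydroxymethyl and difluoromethyl members a carbon is attached to C3, and in the methylthio member a sulfur is. The cyanomethyl and hydroxymethyl groups put a methylene carbon on C3, with the cyano group or the hydroxyl one atom beyond it. The difluoromethyl group puts two fluorines and a hydrogen on the attached carbon itself.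

What would you forecast from the drawings alone? The forecaster reasoned that an alkyne made poorer in electrons should react with a lower barrier. The forecaster expected that the two fluorines would pull strongly on the triple bond, and that the difluoromethyl member would come lowest. The forecaster expected that the cyano group would pull more weakly from its place one carbon out, and that the cyanomethyl member would come second. The forecaster thought that the hydroxymethyl group would be nearly neutral, and that its hydroxyl would cling to O7 in the starting complex. The forecaster reasoned that this contact would favour the complex over the transition state, and that the hydroxymethyl member would come third. The forecaster argued that the sulfur on C3 would donate its lone pair into the triple bond, and that the methylthio member would come highest.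

Time for the energies. Energies are given in electronic energy at ωB97M-V/def2-TZVP//B3LYP-D3(BJ)/def2-SVP in the gas phase, unless something else is named, and a barrier is counted from the complex of the two partners.

How high are the barriers? The blind forecast that the barriers would rise in the order the difluoromethyl member, the cyanomethyl member, the hydroxymethyl member and the methylthio member does not hold: in rising order of the barrier in electronic energy above the complex of the two partners at ωB97M-V/def2-TZVP//B3LYP-D3(BJ)/def2-SVP in the gas phase: the difluoromethyl member, 21.4 kcal/mol; the methylthio member, 22.8 kcal/mol; the hydroxymethyl member, 23.9 kcal/mol, and the cyanomethyl member, 24.1 kcal/mol, about the same. The spread across the four comes to a range of 2.7 kcal/mol between the lowest and the highest value of the barrier in electronic energy above the complex of the two partners at ωB97M-V/def2-TZVP//B3LYP-D3(BJ)/def2-SVP in the gas phase in the series. Beside it stands a range of 1.6 kcal/mol between the lowest and the highest value of the barrier in electronic energy above the complex of the two partners at B3LYP-D3(BJ)/def2-SVP in the gas phase in the series.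

What else changes from member to member? Take one quantity at a time, and begin with the reaction energy. In rising order of the reaction energy in electronic energy between the minima at the two ends of the path at ωB97M-V/def2-TZVP//B3LYP-D3(BJ)/def2-SVP in the gas phase: the difluoromethyl member, -50.4 kcal/mol; the hydroxymethyl member, -48.6 kcal/mol, and the methylthio member, -48.3 kcal/mol, and the cyanomethyl member, -48.0 kcal/mol, about the same.

Now turn to the structures at the saddle point. The bond orders are of Wiberg's kind, in the IAO basis and the charges are IAO charges, at B3LYP-D3(BJ)/def2-SVP. How far along is the reaction there? The transition state is early in all four members. The computed geometries have 2.23 Å for C6-C3 and 2.18 Å for O7-C8 at the transition state of the cyanomethyl member, beside 2.21 Å for C6-C3 and 2.18 Å for O7-C8 at the transition state of the hydroxymethyl member. The remaining two have 2.26 Å for C6-C3 and 2.14 Å for O7-C8 at the transition state of the methylthio member, beside 2.24 Å for C6-C3 and 2.15 Å for O7-C8 at the transition state of the difluoromethyl member.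

And the charges on the two alkyne carbons? Begin with the carbon that meets the oxygen. There the calculation has C8 with a charge of 0.07 e at the transition state of the cyanomethyl member, beside C8 with a charge of 0.05 e at the transition state of the hydroxymethyl member. For the remaining two it has C8 with a charge of 0.03 e at the transition state of the methylthio member, beside C8 with a charge of 0.10 e at the transition state of the difluoromethyl member.

Now look at the carbon that carries the varied group. In rising order of the charge on C3 at the transition state: the methylthio member, -0.27 e; the difluoromethyl member, -0.16 e; the hydroxymethyl member, -0.12 e, and the cyanomethyl member, -0.11 e, about the same.

Does the charge on C3 at the transition state go along with the barrier?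

Among the four members, in four of the five pairs that differ in both, the lower barrier in electronic energy above the complex of the two partners at ωB97M-V/def2-TZVP//B3LYP-D3(BJ)/def2-SVP in the gas phase goes with the more negative charge on C3 at the transition state, in the other one with the less negative.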